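Notes to self on this one, starting with what sits where on the drawn step: `N#C[C:2]1=[C:9](C#N)[C@H:11]2[CH2:8][CH2:10][C@@H:7]1[CH:4]=[C:3]2c1cc(F)cc(F)c1>>N#C[c:2]1[c:9](C#N)[cH:11][c:3](-c2cc(F)cc(F)c2)[cH:4][cH:7]1.[CH2:8]=[CH2:10]`. As drawn, from left to right, this step is a retro-Diels-Alder loss of an alkene from a bicyclooctadiene to an arene.

C7 and C11 are the bridgeheads, each with one hydrogen, and three two-carbon bridges join them. One bridge is the alkene C2-C9, with a cyano group on each carbon; C2 is bonded to C7 and C9 to C11. The second bridge is the alkene C3-C4. C3 carries the difluorophenyl group, a phenyl ring with two fluorines meta to the attachment point, and is bonded to C11. C4 carries a hydrogen and is bonded to C7. The third bridge is saturated: two methylene carbons, with C8 on C11 and C10 on C7. These two carbons bear hydrogens and nothing else.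

Two bonds break: C11-C8 and C7-C10, the links from the saturated bridge to the bridgeheads. C8 and C10 leave as a separate molecule, and C10-C8 rises to a double bond, giving ethene, `C=C`. The six carbons left behind, C2, C9, C11, C3, C4 and C7, make up the new benzene ring of `N#C[c:2]1[cH:7][cH:4][c:3](-c2cc(F)cc(F)c2)[cH:11][c:9]1C#N`. C9-C2 and C4-C3, double as drawn in the reactant, become ring bonds of it, and so do C11-C9, C11-C3, C2-C7 and C7-C4, single as drawn in the reactant. The former bridgeheads C7 and C11 are now ring carbons with one hydrogen each, C11 standing between C9 and C3. The two cyano groups sit on the neighbouring carbons C2 and C9, and C3 keeps the difluorophenyl group.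

Counted from the reactant at its lowest located minimum: electronic energies, gas phase, geometries from B3LYP-D3(BJ)/def2-SVP throughout. +5.7 kcal/mol: by so much this step's barrier moves from B3LYP-D3(BJ)/def2-SVP, 31.0 kcal/mol, to ωB97M-V/def2-TZVP, 36.7 kcal/mol. That move has a median of +6.8 kcal/mol in its class (78 steps computed alike) and runs from +6.0 kcal/mol to +8.0 kcal/mol in eight of ten: this step lies under the lower end of that span. In eight of ten or more of these steps the class's median, added to the barrier at B3LYP-D3(BJ)/def2-SVP, gave the barrier at ωB97M-V/def2-TZVP to within 1.2 kcal/mol: on a next step of the class computed alike allow for that much. Tried on this step: 37.8 kcal/mol expected, 36.7 kcal/mol found at ωB97M-V/def2-TZVP: off by 1.1 kcal/mol, inside the allowance.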